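What can the drawings settle on their own? In `Br[c:3]1o[cH:8][cH:7][cH:9]1` the bromine sits on C3, a ring carbon bonded to the ring oxygen, and C8, the other carbon bonded to that oxygen, carries a hydrogen. In `Fc1cccc([CH:5]=[O:6])c1` the carbonyl carbon C5 carries a hydrogen and the fluorine-bearing benzene ring, and its partner in the double bond is O6.

Which atoms must meet? Two bonds form, and two pairings are open. The endo meta path is drawn as `Br[c:3]1o[cH:8][cH:7][cH:9]1.Fc1cccc([CH:5]=[O:6])c1>>Fc1cccc([C@H:5]2[C@@H:8]3O[C@@:3](Br)([CH:9]=[CH:7]3)[O:6]2)c1`: C8-C5 forms and C3-O6 forms, and the exo meta path makes the same bonds to give `Fc1cccc([C@@H]2O[C@@]3(Br)C=C[C@@H]2O3)c1`. The endo ortho path is drawn as `Br[c:3]1o[cH:8][cH:7][cH:9]1.Fc1cccc([CH:5]=[O:6])c1>>Fc1cccc([C@H:5]2[C@:3]3(Br)O[C@@H:8]([CH:7]=[CH:9]3)[O:6]2)c1`: C3-C5 forms and C8-O6 forms, and the exo ortho path makes those same bonds to give `Fc1cccc([C@@H:5]2[O:6][C@H:8]3[CH:7]=[CH:9][C@:3]2(Br)O3)c1`. Within each pairing the two paths go by the names endo and exo, and in all four the reacting atoms form a ring of six atoms at the transition state. Both pairings share the rest: C5-O6 drops to a single bond, C9-C3 and C8-C7 drop to single bonds, and C7-C9 rises to a double bond.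

Which pairing would a reader bet on from the structures alone? The forecaster reasoned that the carbonyl carbon C5 would be the electrophilic end, and that the lower barrier should belong to the path bringing the more nucleophilic ring terminus to C5. It reasoned that bromine would push the largest frontier coefficient to the far terminus C8. The forecaster argued that bromine on C3 would also penalise a new carbon-carbon bond there. It expected that C3 taking O6 would give a carbon with two oxygens and a bromine, stabilised by lone-pair interactions. The forecaster expected that the meta paths would sit below the ortho paths. The forecaster judged that contact from the aryl ring should be weak, so it expected that the exo approach would be slightly lower within each pairing.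

Unless something else is named, barriers are counted from the separated molecules and given in electronic energy, in the gas phase, at ωB97M-V/def2-TZVP//B3LYP-D3(BJ)/def2-SVP. Now the four barriers. The blind forecast that the barriers would rise in the order the exo meta path, the endo meta path, the exo ortho path and the endo ortho path does not hold: in rising order of the barrier in electronic energy above the separated molecules at ωB97M-V/def2-TZVP//B3LYP-D3(BJ)/def2-SVP in the gas phase: the endo ortho path, 22.9 kcal/mol; the endo meta path, 24.3 kcal/mol, and the exo ortho path, 24.6 kcal/mol, and the exo meta path, 24.7 kcal/mol, about the same.

How much separates them? The four paths cover a range of 1.8 kcal/mol between the lowest and the highest value of the barrier in electronic energy above the separated molecules at ωB97M-V/def2-TZVP//B3LYP-D3(BJ)/def2-SVP in the gas phase in the series. Set the two endo paths side by side: the barrier in electronic energy above the separated molecules at ωB97M-V/def2-TZVP//B3LYP-D3(BJ)/def2-SVP in the gas phase of the endo ortho path lies 1.4 kcal/mol below that of the endo meta path. The endo ortho path is favoured over the endo meta path, of the paths computed. Within the ortho pairing, the barrier in electronic energy above the separated molecules at ωB97M-V/def2-TZVP//B3LYP-D3(BJ)/def2-SVP in the gas phase of the endo ortho path lies 1.7 kcal/mol below that of the exo ortho path.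

What has happened to the new bonds at each saddle point? Bond orders are Wiberg bond orders in the IAO basis, at B3LYP-D3(BJ)/def2-SVP. Take the meta pairing: C8-C5 has covered 64% of the way to its product bond order at the transition state of the endo meta path, and C3-O6 has covered 42% of the way to its product bond order. C8-C5 is further along than C3-O6 at the transition state of the endo meta path. Next comes the other meta case: C8-C5 has covered 63% of the way to its product bond order at the transition state of the exo meta path, and C3-O6 has covered 42% of the way to its product bond order. The ortho pairing swaps the labels: C3-C5 has covered 58% of the way to its product bond order at the transition state of the endo ortho path, and C8-O6 has covered 48% of the way to its product bond order. Then C3-C5 has covered 56% of the way to its product bond order at the transition state of the exo ortho path, and C8-O6 has covered 51% of the way to its product bond order.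

How evenly do the two bonds come along? In rising order of the synchronicity at the transition state: the endo meta path, 0.79, and the exo meta path, 0.80, about the same; the endo ortho path, 0.90, and the exo ortho path, 0.95, about the same. And where on the path does each saddle point stand? The transition state is central in all four paths.

What of the far side of each path? The calculation assigns a reaction energy of 1.9 kcal/mol in electronic energy between the separate, relaxed molecules of the two sides at ωB97M-V/def2-TZVP//B3LYP-D3(BJ)/def2-SVP in the gas phase on the endo meta path. Beside it stands a reaction energy of 1.8 kcal/mol in electronic energy between the separate, relaxed molecules of the two sides at ωB97M-V/def2-TZVP//B3LYP-D3(BJ)/def2-SVP in the gas phase on the exo meta path. For the ortho pairing there is a reaction energy of 0.8 kcal/mol in electronic energy between the separate, relaxed molecules of the two sides at ωB97M-V/def2-TZVP//B3LYP-D3(BJ)/def2-SVP in the gas phase on the endo ortho path. There is also a reaction energy of 1.7 kcal/mol in electronic energy between the separate, relaxed molecules of the two sides at ωB97M-V/def2-TZVP//B3LYP-D3(BJ)/def2-SVP in the gas phase on the exo ortho path.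

Does the endo pair look different with the method behind the geometries? That method brings a barrier of 24.2 kcal/mol in electronic energy above the separated molecules at B3LYP-D3(BJ)/def2-SVP in the gas phase on the endo meta path. For the other endo case it brings a barrier of 22.3 kcal/mol in electronic energy above the separated molecules at B3LYP-D3(BJ)/def2-SVP in the gas phase on the endo ortho path.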